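I start with the drawing: `C[C:6]1=[C:8](Oc2ccccc2)[O:4][C:7](=[O:2])[C:1]1=[O:5]>>C[C:6]([C:8](Oc1ccccc1)=[O:4])=[C:1]=[O:5].[C-:7]#[O+:2]`. The left side is a five-membered ring holding two adjacent carbonyl groups. C7 holds O2, and C1 holds O5. C7 sits between O4 and C1. C8 carries the phenoxy group, C6 carries the methyl group, and these two ring carbons share the double bond of the ring. On the right, C7 and O2 stand apart as a separate molecule. I count two bonds that break: O4-C7 and C7-C1. O4-C8 rises to a double bond. C1-C6 rises to a double bond. C6-C8 drops to a single bond. C7-O2 rises to a triple bond.

As drawn, from left to right, this step is a loss of carbon monoxide from a furan-2,3-dione to an alpha-oxoketene.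

There is one saddle point here, and I want its height. Which number do I call the barrier? How far does that number move with the kind of energy? How far does it move with the level? I need a convention before I can answer. Unless something else is named, an energy here is an electronic energy at ωB97M-V/def2-TZVP on geometries from B3LYP-D3(BJ)/def2-SVP in the gas phase, and a barrier is counted from the reactant at its lowest located minimum.

On that footing, the saddle point stands at a barrier of 19.8 kcal/mol in electronic energy above the reactant at its lowest located minimum at ωB97M-V/def2-TZVP//B3LYP-D3(BJ)/def2-SVP in the gas phase. I take this bare electronic value as my starting point and go through the kinds of energy one at a time.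

What is the barrier once zero-point energy is in? I now have a barrier of 17.4 kcal/mol in electronic energy with zero-point energy above the reactant at its lowest located minimum at ωB97M-V/def2-TZVP//B3LYP-D3(BJ)/def2-SVP in the gas phase. The matching shift comes next: going from electronic energy to electronic energy with zero-point energy at B3LYP-D3(BJ)/def2-SVP in the gas phase lowers the barrier, counted from the reactant at its lowest located minimum, by 2.4 kcal/mol.

Enthalpy is the next kind. Here I arrive at a barrier of 17.9 kcal/mol in enthalpy above the reactant at its lowest located minimum at ωB97M-V/def2-TZVP//B3LYP-D3(BJ)/def2-SVP in the gas phase. Its shift I note as well: going from electronic energy to enthalpy at B3LYP-D3(BJ)/def2-SVP in the gas phase lowers the barrier, counted from the reactant at its lowest located minimum, by 1.9 kcal/mol.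

Now free energy. The free energy of activation is the difference in Gibbs free energy between the saddle point and the reactant, and it is the quantity that enters the rate constant in transition state theory. For this step I write down a barrier of 17.0 kcal/mol in free energy (harmonic, 1 atm) above the reactant at its lowest located minimum at ωB97M-V/def2-TZVP//B3LYP-D3(BJ)/def2-SVP in the gas phase. Going from electronic energy to free energy (harmonic, 1 atm) at B3LYP-D3(BJ)/def2-SVP in the gas phase lowers the barrier, counted from the reactant at its lowest located minimum, by 2.8 kcal/mol.

What about the treatment of the low modes? With that treatment I have a barrier of 16.9 kcal/mol in free energy (low modes after Grimme, 1 atm) above the reactant at its lowest located minimum at ωB97M-V/def2-TZVP//B3LYP-D3(BJ)/def2-SVP in the gas phase. Going from electronic energy to free energy (low modes after Grimme, 1 atm) at B3LYP-D3(BJ)/def2-SVP in the gas phase lowers the barrier, counted from the reactant at its lowest located minimum, by 2.9 kcal/mol.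

The standard state remains. Changing it, I write a barrier of 17.0 kcal/mol in free energy (harmonic, 1 M) above the reactant at its lowest located minimum at ωB97M-V/def2-TZVP//B3LYP-D3(BJ)/def2-SVP in the gas phase. With the low modes treated as well, I write a barrier of 16.9 kcal/mol in free energy (low modes after Grimme, 1 M) above the reactant at its lowest located minimum at ωB97M-V/def2-TZVP//B3LYP-D3(BJ)/def2-SVP in the gas phase.

That finishes the kinds of energy. I go back to the electronic energy, hold the geometries still, and change only the level. What does each level give for this saddle point? Keeping the structures of the saddle point and of the minima on both sides as B3LYP-D3(BJ)/def2-SVP gave them, the barrier in electronic energy above the reactant at its lowest located minimum in the gas phase is 20.6 kcal/mol at B3LYP-D3(BJ)/def2-SVP, 17.5 kcal/mol at B3LYP-D3(BJ)/def2-TZVP, 22.0 kcal/mol at ωB97X-D/def2-TZVP and 19.8 kcal/mol at ωB97M-V/def2-TZVP. I take the shifts one by one. Set against B3LYP-D3(BJ)/def2-SVP, B3LYP-D3(BJ)/def2-TZVP//B3LYP-D3(BJ)/def2-SVP lowers the barrier, counted from the reactant at its lowest located minimum, by 3.1 kcal/mol, both in electronic energy in the gas phase. Set against B3LYP-D3(BJ)/def2-SVP, ωB97X-D/def2-TZVP//B3LYP-D3(BJ)/def2-SVP raises the barrier, counted from the reactant at its lowest located minimum, by 1.4 kcal/mol, both in electronic energy in the gas phase.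

Last, I turn from the saddle point to where the step leads.

The step has a reaction energy in electronic energy between the minima at the two ends of the path at B3LYP-D3(BJ)/def2-SVP in the gas phase that comes to 9.3 kcal/mol.

It also has a reaction energy in electronic energy between the minima at the two ends of the path at ωB97M-V/def2-TZVP//B3LYP-D3(BJ)/def2-SVP in the gas phase that comes to 3.0 kcal/mol.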